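Exam question: follow the reaction `C[C:8]1(C)[C:7](=O)[CH:5]=[C:3]1c1cccnc1>>C[C:8](C)=[C:3](c1cccnc1)[CH:5]=[C:7]=O` along its path from the reactant end to the product end.

Answer. Start with the reactant, `C[C:8]1(C)[C:7](=O)[CH:5]=[C:3]1c1cccnc1`. Its ring has four atoms: C3, C5, C7 and C8. C8 is a quaternary carbon: it carries two methyl groups and has C7 and C3 as its ring neighbours. C7 is the carbonyl carbon of the ring, with its oxygen doubly bonded. C5 carries one hydrogen and is joined by the drawn double bond to C3. C3 carries the pyridine ring, and one ring carbon separates the point of attachment from the ring nitrogen.

Now the product, `C[C:8](C)=[C:3](c1cccnc1)[CH:5]=[C:7]=O`. It is an open chain: C8, with its two methyl groups, is doubly bonded to C3, and C3 still carries the pyridine ring. C5 links C3 to C7, and C7 is doubly bonded to both C5 and its oxygen. Comparing the two drawings gives the changes. C7-C8 breaks. C7-C5 rises to a double bond. C3-C8 rises to a double bond. C5-C3 drops to a single bond. As drawn, from left to right, this step is an electrocyclic ring opening of a cyclobutenone to a vinylketene.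

The drawings settle which bonds change. They leave open how high the path climbs, where on it the transition state lies and in how many stages it runs. Those answers come from the calculation. The level is B3LYP-D3(BJ)/def2-SVP in the gas phase and the energies are given in electronic energy, unless something else is named; a barrier is counted from the minimum at the reactant end of the path. Bond orders are Wiberg bond orders in the IAO basis and charges are IAO charges.

The bond to look at along the way is C7-C8, the ring bond that is lost. At 4% of the stretch of the path in which the bonds change the electronic energy at B3LYP-D3(BJ)/def2-SVP in the gas phase is 13.2 kcal/mol above the minimum at the reactant end of the path, with C7-C8 at 1.66 Å (bond order 0.83).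

How high does the path climb? In the calculation the climb comes out as a 27.8 kcal/mol barrier in electronic energy above the minimum at the reactant end of the path at B3LYP-D3(BJ)/def2-SVP in the gas phase. Beside it stands a 31.0 kcal/mol barrier in electronic energy above the minimum at the reactant end of the path at ωB97M-V/def2-TZVP//B3LYP-D3(BJ)/def2-SVP in the gas phase.

Where on the path does the transition state lie? The transition state lies at 51% of the stretch of the path in which the bonds change. Judged by how far the bond changes have come, the transition state is central.

And at which point is C7-C8 halfway through its change? C7-C8 is half changed at 45% of the stretch of the path in which the bonds change.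

In how many stages does the path run? The path runs in one stage.

Beyond the transition state, C7 and C8 remain the atoms to look at. At 98% of the stretch of the path in which the bonds change the electronic energy at B3LYP-D3(BJ)/def2-SVP in the gas phase is 18.6 kcal/mol above the minimum at the reactant end of the path, with C7-C8 at 2.55 Å (bond order 0.09). The point at 98% of that stretch is not the path's end: its energy stands 16.7 kcal/mol above the minimum at the product end of the path. The calculation gives a reaction energy of 1.9 kcal/mol in electronic energy between the minima at the two ends of the path at B3LYP-D3(BJ)/def2-SVP in the gas phase.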